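Look at what sits on the reacting atoms in this drawing: `C[C:9]#[N+:6][CH2-:2].N#CC[CH:4]=[CH2:5]>>C[C:9]1=[N:6][CH2:2][C@H:4](CC#N)[CH2:5]1`. C9 carries a methyl group, N6 stands in the middle of the three-atom unit with a formal positive charge, and C2 is a methylene end with a formal negative charge. On the other partner, C5 is the terminal methylene of the alkene, and C4 carries a short arm that ends in a cyano group.

What has to happen to these atoms? Two bonds form, C9-C5 and C2-C4, and C5-C4 drops to a single bond. The carbon-nitrogen triple bond of the three-atom unit becomes a double bond. You can see the outcome in the product `CC1=NC[C@H](CC#N)C1`, a five-membered ring with one carbon-nitrogen double bond.

Now, what changes from member to member? The alkene partner `C=CCC#N` stays the same, and the only variation is the group on C9, so it sits directly on a reacting atom. You have the methyl member `[CH2-:2][N+:6]#[C:9]C` and the ethyl member `[CH2-:2][N+:6]#[C:9]CC`, which form an alkyl pair. The phenyl member `[CH2-:2][N+:6]#[C:9]c1ccccc1` has a benzene ring joined straight to C9. The hydrogen member `[CH:9]#[N+:6][CH2-:2]` leaves C9 with a plain hydrogen.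

What would you expect from the structures alone? The forecaster reasoned that the hydrogen member would have nothing to spread its charge and nothing in the way of the alkene, so it should meet the lowest barrier. Methyl and ethyl were expected to come a little above hydrogen. The forecaster argued that their added size at C9 would outweigh a small electronic gain. Ethyl should stand marginally above methyl because of its larger footprint. The forecaster thought that phenyl would spread the charge over its ring and lower the energy of the separated reactant, and that this should give the highest barrier. The expected order was therefore hydrogen, methyl, ethyl, phenyl.

One convention before any number: unless the sentence names something else, read every energy as electronic energy at ωB97M-V/def2-TZVP on geometries from B3LYP-D3(BJ)/def2-SVP in the gas phase and every barrier as measured from the separated molecules.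

So how high are the four barriers? The blind forecast that the barriers would rise in the order the hydrogen member, the methyl member, the ethyl member and the phenyl member does not hold: in rising order of the barrier in electronic energy above the separated molecules at ωB97M-V/def2-TZVP//B3LYP-D3(BJ)/def2-SVP in the gas phase: the ethyl member, 3.5 kcal/mol, and the methyl member, 3.8 kcal/mol, about the same; the phenyl member, 5.2 kcal/mol, and the hydrogen member, 5.9 kcal/mol, about the same. The series covers a range of 2.4 kcal/mol between the lowest and the highest value of the barrier in electronic energy above the separated molecules at ωB97M-V/def2-TZVP//B3LYP-D3(BJ)/def2-SVP in the gas phase in the series.

What about the reaction energy? In rising order of the reaction energy in electronic energy between the separate, relaxed molecules of the two sides at ωB97M-V/def2-TZVP//B3LYP-D3(BJ)/def2-SVP in the gas phase: the ethyl member, -79.9 kcal/mol, and the methyl member, -79.9 kcal/mol, and the phenyl member, -79.7 kcal/mol, about the same; the hydrogen member, -76.9 kcal/mol.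

A second convention covers the inside of the transition state: the bond orders are of Wiberg's kind, in the IAO basis and the charges are IAO charges, at B3LYP-D3(BJ)/def2-SVP.

How far have the two forming bonds come? The transition state is early in all four members. On average the two forming bonds stand at 23% of their change in bond order at the transition state of the methyl member, and on average the two forming bonds stand at 24% of their change in bond order at the transition state of the ethyl member. On average the two forming bonds stand at 25% of their change in bond order at the transition state of the phenyl member, and on average the two forming bonds stand at 25% of their change in bond order at the transition state of the hydrogen member.

How evenly do the two forming bonds change? Here you meet a synchronicity of 0.95 at the transition state of the methyl member and a synchronicity of 0.95 at the transition state of the ethyl member. Beside them stand a synchronicity of 0.96 at the transition state of the phenyl member and a synchronicity of 0.95 at the transition state of the hydrogen member. C9-C5 and C2-C4 are about equally far along at the transition state of the hydrogen member. At the transition state of the phenyl member, C9-C5 and C2-C4 are about equally far along.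

Turn now to the atom that carries the group. The calculation finds 0.08 e on C9 at the transition state of the methyl member and 0.07 e on C9 at the transition state of the ethyl member. Next to these stand 0.10 e on C9 at the transition state of the phenyl member and -0.09 e on C9 at the transition state of the hydrogen member.

Does the charge on C9 go along with the barrier here?

Among the four members, in two of the three pairs that differ in both, the lower barrier in electronic energy above the separated molecules at ωB97M-V/def2-TZVP//B3LYP-D3(BJ)/def2-SVP in the gas phase goes with the more positive charge on C9 at the transition state, in the other one with the more negative: the two do not go one way together; in one further pair the barrier differs though that charge does not.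

Now take one length at the transition state, the one at C2-C4.

In rising order of the length of C2-C4 at the transition state: the hydrogen member, 2.53 Å; the phenyl member, 2.57 Å, and the ethyl member, 2.59 Å, and the methyl member, 2.59 Å, about the same.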